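The bonds that have to be made and broken are read from `COC(=O)O[C@H]1C[C@@:6]2(C)[N:7]=[N:8][C@@H:5]1[N:4]=[N:3]2>>COC(=O)O[C@H]1C[C:6](C)=[N:7][N:8]=[CH:5]1.[N:4]#[N:3]`. C6-N3 and N4-C5 break, and these are the only two connections lost; no new connection between atoms forms. The other four changes are changes of order: N3-N4 rises to a triple bond, C6-N7 rises to a double bond, C5-N8 rises to a double bond, and N8-N7 drops to a single bond.

The reactant `COC(=O)O[C@H]1C[C@:6]2(C)[N:3]=[N:4][C@H:5]1[N:8]=[N:7]2` is a bicyclic skeleton. C5 and C6 are its two bridgeheads, and three bridges of two atoms join them. N7 and N8 make up one bridge and N3 and N4 another. The third holds a methine carbon bonded to C5, which carries the methyl carbonate group through oxygen, and a methylene carbon bonded to C6. C6 also bears a methyl group, and C5 bears a hydrogen. Each nitrogen bridge is drawn with a nitrogen-nitrogen double bond, and the reaction as drawn removes the bridge of N3 and N4 and keeps that of N7 and N8.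

The bonds on the list run around a closed loop: C6-N3, N3-N4, N4-C5, C5-N8, N8-N7 and N7-C6. Three electron pairs are redrawn: the pairs of C6-N3 and N4-C5 and the pi pair of N8-N7 end up as the added pairs in N3-N4, C6-N7 and C5-N8. The departing bridge leaves as dinitrogen, `N#N`. What remains is `COC(=O)O[C@@H]1[CH:5]=[N:8][N:7]=[C:6](C)C1`, a single six-membered ring of C5, N8, N7, C6, the methylene carbon and the methine carbon. Every bond of the methyl carbonate group stays as drawn.

How high is the saddle point between the bicyclic reactant and these two products?

Each number in a solvent rests on single points at the gas-phase geometries, in electronic energy at B3LYP-D3(BJ)/def2-SVP, and is set against the gas phase; the barrier is counted from the minimum at the reactant end of the path; up to 0.5 kcal/mol counts as about the same. The calculation finds for this loss of dinitrogen a barrier of 9.5 kcal/mol in the gas phase. For acetonitrile, the conductor-like model leaves the barrier unchanged to the tenth of a kcal/mol; SMD raises it by 0.5 kcal/mol: both count as about the same as in the gas phase. For toluene, the conductor-like model raises the barrier by 0.1 kcal/mol; SMD raises it by 0.3 kcal/mol: both count as about the same as in the gas phase. Between the two solvents in the conductor-like model the barrier differs by 0.1 kcal/mol, which counts as about the same. By charge is meant the IAO charge. The labelled atoms are the bridgeheads C5 and C6 and the four nitrogen atoms N3, N4, N7 and N8; at them C6-N3 and N4-C5 break, N3-N4 rises to a triple bond, C6-N7 and C5-N8 rise to double bonds, and N8-N7 drops to a single bond. At the transition state the labelled atoms bear about as much charge, signs aside, as at the reactant end of the path. In every 100 steps computed alike whose labelled atoms bear about as much charge, signs aside, at the transition state, acetonitrile in the conductor-like model lowers the barrier in 51, raises it in 16 and leaves it about the same in 33: this step belongs to the 33 with about the same barrier; in SMD acetonitrile leaves this step's barrier about the same.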